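What can be read off the drawing itself, `C(CCCCCCC/C(O)=C1/C(=O)O[C:1](C1=O)=[CH2:8])C.C[C:3](C)C>>[C:1]1(C(=O)/C(=C(/O)CCCCCCCCC)C(O1)=O)[CH2:8][C:3](C)(C)C`? The substrate holds a five-membered ring. C1 belongs to that ring, with the ring oxygen on one side and a ring ketone on the other. C8 is a methylene end, joined to C1 by a double bond. C3 bears three methyl groups. One bond has to form, C8-C3, and C8-C1 drops to a single bond. In kind, the step is an addition of a carbon radical to the unsubstituted end of an alkene that bears a carbonyl group.

What should these structures promise? The forecaster reasoned that the radical formed at C1 would be strongly stabilised by the ring oxygen and the ring ketone. It expected a clearly exothermic step. The forecaster thought the tert-butyl radical should give up charge to an electron-poor alkene, and that this should lower the barrier. It expected costs from pyramidalisation at C8 and from the methyl groups at C3. The forecaster reasoned that such an addition should have an early transition state, with C8-C3 remaining long.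

How long is the forming bond in the calculation? The computed structure shows C8-C3 at 2.46 Å in the transition state. The forecast of 2.37 Å for C8-C3 proved 0.09 Å too short.

And C8-C1, the double bond as drawn? The calculation sets C8-C1 at 1.32 Å at the path's start beside C8-C1 measuring 1.33 Å in the transition state and C8-C1 at 1.47 Å at the path's product end. The new bond comes to C8-C3 at 1.55 Å at the product end.

Now the energy, and a number means little unless its setting is known. Both geometries and energies rest on the neural network potential OrbMol v2. Barriers start from the two partners' complex, as gas-phase electronic energy. The climb comes out as a barrier of 4.6 kcal/mol. The blind forecast of 5.0 kcal/mol for the barrier proved 0.4 kcal/mol too high. Where does the step finish? The calculation closes the account with a reaction energy that comes to -29.7 kcal/mol between the path's two minima. Just one starting conformer and arrangement of the partners was followed. The potential imitates ωB97M-V with def2-TZVPD.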